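All the forecaster could see were the structures, the list of bonds that change, the level and the medium; no number of the calculation reached it. The step is drawn like this: `c1cc(ccc1/[N:7]=[CH:6]/c1coc(n1)SC)F.[C:11]([C@@H]1CCC[N:4]1[C:1]1=[CH:9]CCCC1)([OH:3])=O>>[NH:7](c1ccc(F)cc1)[C@@H:6]([C@@H:9]1CCCC/[C:1]1=[N+:4]1/CCC[C@H]1[C:11]([O-:3])=O)c1nc(oc1)SC`. The drawing shows an addition of a proline enamine to an imine.

The drawing can be read directly. In the substrate, C6 is double-bonded to N7, which bears the fluorophenyl group. In the cyclohexanone proline enamine, N4 sits on C1, C1 is double-bonded to C9, and the acid group on the proline ring carries H3 on O3. Two bonds form, C6-C9 and N7-H3, and one breaks, H3-O3. C1-C9 and C6-N7 each drop to a single bond, and N4-C1 rises to a double bond. The product carries a formal positive charge on N4 and a formal negative charge on O3.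

The forecaster reasoned that C9 would attack C6 while the acid delivered H3 to N7. It judged that the electron-poor ring on C6 should help the attack. The forecaster assumed that the weak contact between the acid and N7 would be partly lost as the ring tightened. It argued that separated charge in the gas phase would find help only in the close contact between the carboxylate and N7. The forecaster inferred a barrier below that of an uncatalysed addition, though one that should still count.

The forecaster pictured the new C6-C9 bond at the transition state as clearly formed in part and still long. It reasoned that charge separation would be costly in the gas phase, so that the proton should move as N7 took on electron density. The forecaster expected H3-O3 to be clearly stretched, with the proton roughly shared and somewhat closer to O3.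

Now to the calculation. The coordinates and energies were obtained with OrbMol v2 (a neural network potential). For what comes next, gas-phase electronic energy is meant, measured from the partners' complex.

The climb comes out as a barrier of 13.5 kcal/mol. The blind guess of 11.0 kcal/mol for the barrier lies 2.5 kcal/mol under the calculated value. For the balance of the whole step, the computation finds a reaction energy that comes to -0.7 kcal/mol between the minima at either end. The barrier starts from one arrangement and conformer of the partners, and a lower one is not ruled out.

Next comes the new carbon-carbon bond, with C6-C9 at 1.59 Å at the path's product end and C6-C9 at 2.26 Å at the transition state. The forecast of 2.00 Å for C6-C9 is 0.26 Å shorter than the calculated value.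

A second measure helps a chemist here. Wiberg bond orders were computed with GFN2-xTB. The new bond carries C6-C9 with a bond order of 0.28 in the transition state. Beside it stand C1-C9 with a bond order of 1.43 and C6-N7 with a bond order of 1.38. On the other side of the ledger stand N4-C1 with a bond order of 1.31 and O3-C11 with a bond order of 1.40.

That leaves the proton. Its nitrogen side shows N7-H3 with a bond order of 0.75, and its oxygen side shows H3-O3 with a bond order of 0.14. In lengths, the nitrogen side has N7-H3 of length 1.07 Å at the transition state and N7-H3 at 1.02 Å at the path's end. The oxygen side has H3-O3 measuring 0.99 Å at the path's reactant end and H3-O3 at 1.53 Å in the transition state. The forecast of 1.20 Å for H3-O3 is 0.33 Å shorter than the calculated value. The potential stands in for ωB97M-V with def2-TZVPD. A shift fitted to DFT on steps of this kind lowered the energy of the saddle point by three tenths of a kcal/mol. Zero-point energy is not part of the electronic energies, and a hydrogen moves in this step.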